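Look at what sits on the reacting atoms. In the ketene `O=[C:6]=[CH:7]F`, C7 carries the fluorine and one hydrogen, and its neighbour C6 carries the ketene oxygen. In the aldehyde `[O:2]=[CH:1]CC1OCCO1`, C1 carries one hydrogen and a methylene group that leads on to a dioxolane ring, and O2 is the carbonyl oxygen on C1. C7-C1 forms and C6-O2 forms. The drawn product `O=C1O[C@H](CC2OCCO2)[C@H]1F` is a lactone with a four-membered ring, and the dioxolane ring comes through untouched.

The forecaster reasoned that fluorine on C7 should ease the reaction. It reasoned that an aldehyde without a Lewis acid should still face a costly ring closure. For the overall change, the forecaster reasoned that two pi bonds should give way to two new sigma bonds. It expected a clear release of energy from that trade, and it expected the four-membered ring to take part of it back.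

Now to the calculation, where the level is ωB97M-V/def2-TZVP//B3LYP-D3(BJ)/def2-SVP in the gas phase and the energies are given in electronic energy, unless something else is named; a barrier is counted from the separated molecules. The saddle point of this step sits at a 10.0 kcal/mol barrier in electronic energy above the separated molecules at ωB97M-V/def2-TZVP//B3LYP-D3(BJ)/def2-SVP in the gas phase. The blind forecast of 24.0 kcal/mol for the barrier in electronic energy above the separated molecules at ωB97M-V/def2-TZVP//B3LYP-D3(BJ)/def2-SVP in the gas phase came out 14.0 kcal/mol too high. The other end of the step is the lactone, and the calculation arrives at a reaction energy in electronic energy between the separate, relaxed molecules of the two sides at ωB97M-V/def2-TZVP//B3LYP-D3(BJ)/def2-SVP in the gas phase that comes to -47.7 kcal/mol. As for the overall change, the blind forecast of -27.0 kcal/mol for the reaction energy in electronic energy between the separate, relaxed molecules of the two sides at ωB97M-V/def2-TZVP//B3LYP-D3(BJ)/def2-SVP in the gas phase came out 20.7 kcal/mol too high.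

Other kinds of energy put other numbers on this same saddle point. Zero-point energy comes in next, with a 12.0 kcal/mol barrier in electronic energy with zero-point energy above the separated molecules at ωB97M-V/def2-TZVP//B3LYP-D3(BJ)/def2-SVP in the gas phase. The enthalpy of activation is the heat that must go in, at constant pressure, to bring the starting molecules to the saddle point. Here the calculation has an 11.2 kcal/mol barrier in enthalpy above the separated molecules at ωB97M-V/def2-TZVP//B3LYP-D3(BJ)/def2-SVP in the gas phase. Free energy is the next kind, and the harmonic treatment yields a 24.8 kcal/mol barrier in free energy (harmonic, 1 atm) above the separated molecules at ωB97M-V/def2-TZVP//B3LYP-D3(BJ)/def2-SVP in the gas phase. Handling the low modes after Grimme yields a 25.4 kcal/mol barrier in free energy (low modes after Grimme, 1 atm) above the separated molecules at ωB97M-V/def2-TZVP//B3LYP-D3(BJ)/def2-SVP in the gas phase. Changing the standard state for that treatment leaves a 23.5 kcal/mol barrier in free energy (low modes after Grimme, 1 M) above the separated molecules at ωB97M-V/def2-TZVP//B3LYP-D3(BJ)/def2-SVP in the gas phase, and the harmonic counterpart is a 22.9 kcal/mol barrier in free energy (harmonic, 1 M) above the separated molecules at ωB97M-V/def2-TZVP//B3LYP-D3(BJ)/def2-SVP in the gas phase.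

All of these count from the separated molecules. The count can also start at a second point, and the calculation then shows a 15.7 kcal/mol barrier in electronic energy above the complex of the two partners at ωB97M-V/def2-TZVP//B3LYP-D3(BJ)/def2-SVP in the gas phase. With the low modes after Grimme, that same starting point carries an 18.3 kcal/mol barrier in free energy (low modes after Grimme, 1 atm) above the complex of the two partners at ωB97M-V/def2-TZVP//B3LYP-D3(BJ)/def2-SVP in the gas phase. Counted from the complex of the two partners the barrier in electronic energy at B3LYP-D3(BJ)/def2-SVP in the gas phase is 8.9 kcal/mol higher than counted from the separated molecules. Keep basis-set superposition in mind: with a double-zeta basis, partners that sit close use each other's basis functions, so the complex and the saddle point both come out a few kcal/mol too low relative to the separated molecules.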